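`CC(C)/[CH:5]=[S+:7]/[O-:2].C[C:6](C=O)=[CH2:8]`

On one side, C5 carries an isopropyl group and a hydrogen and is doubly bonded to S7, which holds the formal positive charge and bears O2 with the formal negative charge. On the other side, C6 carries a methyl group and an aldehyde group and is doubly bonded to C8, a methylene end. The reaction as drawn is `CC(C)/[CH:5]=[S+:7]/[O-:2].C[C:6](C=O)=[CH2:8]>>CC(C)[C@H:5]1[S:7][O:2][C@:6](C)(C=O)[CH2:8]1`. The step drawn here, read from left to right, is a 1,3-dipolar cycloaddition of a sulfine (a thiocarbonyl oxide) to an alkene. Two bonds form, C5-C8 and O2-C6. C5-S7 drops to a single bond, and C8-C6 drops to a single bond. The ring of the product holds five atoms: C5, S7, O2, C6 and C8.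

The forecaster reasoned that the sulfine was a comparatively reactive dipole because its carbon-sulfur pi bond was weak and easily sacrificed. The aldehyde group was expected to lower the frontier orbital energy of the alkene and make it a good partner for a carbon-rich dipole. The forecaster inferred the height of the barrier from these points. Two sigma bonds would replace two weak pi bonds, so the reaction should release energy. The forecaster argued that the sulfur-oxygen single bond in the ring and the five-membered ring itself would temper that gain.

The level is ωB97M-V/def2-TZVP//B3LYP-D3(BJ)/def2-SVP in the gas phase and the energies are given in electronic energy, unless something else is named; a barrier is counted from the separated molecules. The calculation gives a barrier of 15.7 kcal/mol in electronic energy above the separated molecules at ωB97M-V/def2-TZVP//B3LYP-D3(BJ)/def2-SVP in the gas phase. The blind forecast of 17.0 kcal/mol for the barrier in electronic energy above the separated molecules at ωB97M-V/def2-TZVP//B3LYP-D3(BJ)/def2-SVP in the gas phase came out 1.3 kcal/mol too high, which counts as a hit.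

The bare electronic energy is only the starting point of the climb. Zero-point energy brings a barrier of 17.1 kcal/mol in electronic energy with zero-point energy above the separated molecules at ωB97M-V/def2-TZVP//B3LYP-D3(BJ)/def2-SVP in the gas phase. Enthalpy comes next, with a barrier of 16.4 kcal/mol in enthalpy above the separated molecules at ωB97M-V/def2-TZVP//B3LYP-D3(BJ)/def2-SVP in the gas phase. The step to free energy yields a barrier of 30.3 kcal/mol in free energy (harmonic, 1 atm) above the separated molecules at ωB97M-V/def2-TZVP//B3LYP-D3(BJ)/def2-SVP in the gas phase. The low-mode treatment then supplies a barrier of 31.0 kcal/mol in free energy (low modes after Grimme, 1 atm) above the separated molecules at ωB97M-V/def2-TZVP//B3LYP-D3(BJ)/def2-SVP in the gas phase. A standard state fixes the reference to which a free energy refers: for dissolved molecules, a concentration of unit molarity for each species. On that footing the step has a barrier of 28.4 kcal/mol in free energy (harmonic, 1 M) above the separated molecules at ωB97M-V/def2-TZVP//B3LYP-D3(BJ)/def2-SVP in the gas phase. Low modes on the same footing give a barrier of 29.1 kcal/mol in free energy (low modes after Grimme, 1 M) above the separated molecules at ωB97M-V/def2-TZVP//B3LYP-D3(BJ)/def2-SVP in the gas phase.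

The same saddle point can also be taken through other levels of theory. With the saddle point and the minima on both sides kept as optimised at B3LYP-D3(BJ)/def2-SVP, the barrier in electronic energy above the separated molecules in the gas phase comes to 3.9 kcal/mol at B3LYP-D3(BJ)/def2-SVP, 13.0 kcal/mol at B3LYP-D3(BJ)/def2-TZVP, 7.6 kcal/mol at M06-2X/6-31G(d), 15.0 kcal/mol at M06-2X/def2-TZVP and 15.7 kcal/mol at ωB97M-V/def2-TZVP. The shifts then come one by one. Set against B3LYP-D3(BJ)/def2-SVP, B3LYP-D3(BJ)/def2-TZVP//B3LYP-D3(BJ)/def2-SVP raises the barrier, counted from the separated molecules, by 9.1 kcal/mol, both in electronic energy in the gas phase. Next, set against B3LYP-D3(BJ)/def2-SVP, M06-2X/6-31G(d)//B3LYP-D3(BJ)/def2-SVP raises the barrier, counted from the separated molecules, by 3.6 kcal/mol, both in electronic energy in the gas phase. Then, set against B3LYP-D3(BJ)/def2-SVP, M06-2X/def2-TZVP//B3LYP-D3(BJ)/def2-SVP raises the barrier, counted from the separated molecules, by 11.1 kcal/mol, both in electronic energy in the gas phase.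

Beyond the saddle point lies the closed ring. The step ends with a reaction energy of -31.6 kcal/mol in electronic energy between the minima at the two ends of the path at ωB97M-V/def2-TZVP//B3LYP-D3(BJ)/def2-SVP in the gas phase. It also carries a reaction energy of -35.1 kcal/mol in electronic energy between the minima at the two ends of the path at B3LYP-D3(BJ)/def2-SVP in the gas phase. The two sides show a reaction energy of -35.5 kcal/mol in electronic energy between the separate, relaxed molecules of the two sides at ωB97M-V/def2-TZVP//B3LYP-D3(BJ)/def2-SVP in the gas phase. The blind forecast of -32.0 kcal/mol for the reaction energy in electronic energy between the separate, relaxed molecules of the two sides at ωB97M-V/def2-TZVP//B3LYP-D3(BJ)/def2-SVP in the gas phase came out 3.5 kcal/mol too high.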